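`CCO[C:3]1=[CH:5][CH:7]=[CH:9][C@@:1]1(C)[C:6](=O)OC`

Start with C1 in this reaction: `CCO[C:3]1=[CH:5][CH:7]=[CH:9][C@@:1]1(C)[C:6](=O)OC>>CCO[C:3]1=[C:1](C)[C@H:9]([C:6](=O)OC)[CH:7]=[CH:5]1`. C1 is a ring carbon carrying two groups outside the ring, a methyl group and a methyl ester group attached through its carbonyl carbon, C6. On one side of C1 stands C3, which carries an ethoxy group through its oxygen. On the other side stands C9, which carries one hydrogen.

As drawn, from left to right, this step is a [1,5]-sigmatropic shift of an acyl group around a cyclopentadiene ring.

What is the reactant, then? It has a ring of five carbons, C1, C3, C5, C7 and C9, with two double bonds as drawn, C5-C3 and C9-C7. C5 and C7 each bear one hydrogen, and C7-C5, a single bond as drawn, links the two double bonds. C1 has no double bond and no hydrogen: its four neighbours are all carbons.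

Which bonds must change? C6-C1 breaks and C6-C9 forms, so the ester group leaves C1 for the neighbouring ring carbon C9. C6 keeps its carbonyl oxygen and its methoxy group. In the ring, C1-C3 rises to a double bond and C7-C5 rises to a double bond, while C9-C7 drops to a single bond and C5-C3 drops to a single bond. The ring still has five carbons.

What do the reacting atoms bear in the product, `CCO[C:3]1=[C:1](C)[C@H:9]([C:6](=O)OC)[CH:7]=[CH:5]1`? C9 now holds the ester group beside its hydrogen, and it is the ring carbon with no double bond. C1 holds the methyl group alone, and its new double bond ends at C3, which still bears the ethoxy group.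

Counted from the reactant at its lowest located minimum: electronic energies, gas phase, geometries from B3LYP-D3(BJ)/def2-SVP throughout.

The barrier of this step: 30.4 kcal/mol at B3LYP/def2-SVP; 30.0 kcal/mol at B3LYP-D3(BJ)/def2-SVP; the move, -0.4 kcal/mol.

In its class, 136 steps computed alike, the same change comes to +0.4 kcal/mol in the median and to between -0.3 kcal/mol and +1.2 kcal/mol in eight of ten: this step lies under the lower end of that span.

Between B3LYP/def2-SVP and B3LYP-D3(BJ)/def2-SVP the class's median move is small, +0.4 kcal/mol: on a next step of this class computed alike it is the allowance that counts: 0.8 kcal/mol around the barrier at B3LYP/def2-SVP with the median added, as in eight of ten or more of these steps.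

On this step itself 30.4 kcal/mol with the median added gives 30.8 kcal/mol, 0.8 kcal/mol from the 30.0 kcal/mol at B3LYP-D3(BJ)/def2-SVP: within that allowance; the allowance is the longer of the span's two sides, so a step beyond the span's nearer end can still lie within the allowance; taken as it is, the barrier at B3LYP/def2-SVP misses that at B3LYP-D3(BJ)/def2-SVP by 0.4 kcal/mol; this step is itself among the 136 steps counted.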